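`[CH:5]#[N+:6][O-:7].CO/[CH:8]=[CH:9]/C=O`

Let us draw the ring in which everything happens: C5, N6, O7, C9 and C8, five atoms in a closed loop. Three of them come from `[CH:5]#[N+:6][O-:7]`, where C5 carries a hydrogen and a triple bond to N6, N6 has the formal positive charge and O7 the formal negative one. The other two come from `CO/[CH:8]=[CH:9]/C=O`, an alkene with a methoxy group on C8 and a formyl group on C9. The product we are heading for is `CO[C@@H:8]1[CH:5]=[N:6][O:7][C@H:9]1C=O`, a five-membered heterocycle.

We read the changes off the drawings. C5-C8 forms and O7-C9 forms, and these two new bonds close the loop. Inside the fragments, C5-N6 drops to a double bond as drawn, and C8-C9 drops to a single bond. The methoxy group stays on C8 and the formyl group stays on C9, next to the new ring oxygen.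

That leaves us with questions which the drawings leave open. How high is the climb? Where on the path does the transition state lie? And do the carbon-carbon bond and the carbon-oxygen bond close in step, or does one of them run ahead of the other?

We need conventions on the board, so that every number means one thing. For energies, barriers are counted from the complex of the two partners; unless something else is named they are given in electronic energy, in the gas phase, at B3LYP-D3(BJ)/def2-SVP. For the bonds, by bond order is meant the Wiberg bond order in the IAO basis, by charge the IAO charge.

Now we walk along the path from the reactant end, and we stop where the energy is at its top. What we want to see there is how close C5 has come to C8, how close O7 has come to C9, and what bond order each contact carries. In the calculation, at 32% of the stretch of the path in which the bonds change the electronic energy at B3LYP-D3(BJ)/def2-SVP in the gas phase is 18.2 kcal/mol above the complex of the two partners, with C5-C8 at 2.02 Å (bond order 0.41), O7-C9 at 2.40 Å (0.20). That stop is the saddle point itself, so the height of the climb is on the board with it. The optimised saddle point stands for a barrier of 18.2 kcal/mol in electronic energy above the complex of the two partners at B3LYP-D3(BJ)/def2-SVP in the gas phase. A single-point energy on the same geometries yields a barrier of 22.0 kcal/mol in electronic energy above the complex of the two partners at ωB97M-V/def2-TZVP//B3LYP-D3(BJ)/def2-SVP in the gas phase.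

We walk on, over the top and toward the ring. The thing to watch now is the same pair of contacts: the two distances, the two bond orders, and where the energy stands against our zero. Let us pick a point on the product side of the stretch and look at both ends of the three-atom fragment again. There, at 76% of the stretch of the path in which the bonds change the electronic energy at B3LYP-D3(BJ)/def2-SVP in the gas phase is 1.6 kcal/mol below the complex of the two partners, with C5-C8 at 1.55 Å (bond order 0.91), O7-C9 at 1.93 Å (0.63).

We leave the two stops side by side on the board for everyone to compare, column by column, carbon end against oxygen end. One question is still open, the one about the sequence of the two new bonds, and it is answered by following both bond orders over the whole stretch: along the path O7-C9 lags behind C5-C8.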